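`Fc1c(F)c(F)c([C:4]#[N+:5][S-:2])c(F)c1F.C[C:3]#[C:8]Br`

Groups on the reacting atoms come first. C4 carries a pentafluorophenyl ring: six ring carbons, one tied to C4 and the other five each bearing a fluorine. C4 is triple-bonded to N5, N5 is singly bonded to S2, and the formal charges as drawn are plus on N5 and minus on S2. So the left partner is a nitrile sulfide, a three-atom chain C4, N5, S2 with the aryl group on the carbon end and nothing else on the sulfur end. The right partner is an alkyne: C3 and C8 are joined by a triple bond, C3 carries a methyl group and C8 carries a bromine. Neither alkyne carbon has a hydrogen.

The whole step as drawn: `Fc1c(F)c(F)c([C:4]#[N+:5][S-:2])c(F)c1F.C[C:3]#[C:8]Br>>C[c:3]1[s:2][n:5][c:4](-c2c(F)c(F)c(F)c(F)c2F)[c:8]1Br`.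

Reading across the arrow, the two ends of the chain join the two alkyne carbons: C4-C8 forms and S2-C3 forms, which makes two new bonds, and no bond breaks. Every atom of both partners ends up in the one product, and nothing leaves. The five atoms S2, N5, C4, C8 and C3 make up the product ring, an isothiazole. Walking round it: S2 stands between C3 and N5, N5 between S2 and C4, C4 between N5 and C8, C8 between C4 and C3. The substituents stay on their carbons, the pentafluorophenyl ring on C4, the bromine on C8, the methyl group on C3. That places the aryl-bearing carbon right beside the bromine-bearing carbon, and the methyl-bearing carbon right beside the sulfur. The product as drawn carries no formal charges. How high is the saddle point on the way to this ring?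

Energies are electronic, at B3LYP-D3(BJ)/def2-SVP; the barrier is counted from the complex of the two partners; each number in a solvent rests on single points at the gas-phase geometries and is set against the gas phase; 0.5 kcal/mol or less counts as about the same. For this step the calculation finds a barrier of 17.3 kcal/mol in the gas phase. Acetonitrile raises the barrier by 0.5 kcal/mol in the conductor-like model and raises it by 0.5 kcal/mol in SMD: both count as about the same as in the gas phase. Toluene raises the barrier by 0.2 kcal/mol in the conductor-like model and raises it by 0.5 kcal/mol in SMD: both count as about the same as in the gas phase. Acetonitrile and toluene leave the barrier about where the other does, 0.3 kcal/mol apart, both in the conductor-like model. By charge is meant the IAO charge. The labelled atoms are C4, N5 and S2 of the left partner and C3 and C8 of the alkyne; at them C4-C8 and S2-C3 form, and C4-N5 and C8-C3 go from triple bonds as drawn to bonds of the product ring. Signs aside, the labelled atoms bear about as much charge at the transition state as at the reactant end of the path. Take 100 steps computed alike whose labelled atoms bear about as much charge, signs aside, at the transition state: acetonitrile in the conductor-like model lowers the barrier in 46 of them, leaves it about the same in 36 and raises it in 18; this step is among the 36 with about the same barrier; in SMD acetonitrile leaves this step's barrier about the same.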